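The forecaster had the two structures, the bonds that change, the level, the medium and the question before it. It saw no energy, no distance and no orbital level from the calculation. The reaction under discussion is `C1C[C:8]([CH:9]=[CH2:5])=[CH:7]C1.C[C:6]#[C:2]C#N>>C[C:6]1=[C:2](C#N)[C@H:7]2CCC[C:8]2=[CH:9][CH2:5]1`. As drawn, from left to right, this step is a Diels-Alder reaction with an alkyne as the dienophile. Partner A is `[CH2:5]=[CH:9][C:8]1=[CH:7]CCC1`, which bears C5, C7, C8 and C9, and partner B is `C[C:6]#[C:2]C#N`, which bears C2 and C6.

In partner A, C5 is the methylene end of the vinyl group and C9 is its inner carbon, joined to C8 of the five-membered ring. The ring double bond runs from C8 to C7, and C7 carries one hydrogen. In partner B, the triple bond joins C6, which bears the methyl group, to C2, which bears the cyano group. The new bonds are C5-C6 and C7-C2, so a six-membered ring closes through C5, C6, C2, C7, C8 and C9. The drawn product shows C9-C8 as a double bond, C5-C9 and C8-C7 as single bonds and C6-C2 as a double bond.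

The forecaster reasoned that the cyano group on C2 would withdraw electron density from the alkyne and make C6 the more electrophilic carbon. It reasoned that the methyl group on C6 would only mildly counteract this. The forecaster thought that C5 would be the most nucleophilic end of partner A. C7 was thought to be the less accessible end, a secondary carbon of the ring. From this one would expect C5-C6 to be clearly the shorter contact at the transition state, and C7-C2 should be noticeably longer. The forecaster assumed that an alkyne would be a somewhat poorer partner than a comparable alkene. It expected partner A to pay a penalty in bringing C5 and C7 within reach. It expected the cyano group and the alkyl substituents of partner A to compensate. The forecaster concluded that the barrier from the separated molecules would reflect this balance. The forecaster judged that the transition state would be central, with both forming bonds still long.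

The calculation now takes over, and energies are given in electronic energy at ωB97M-V/def2-TZVP//B3LYP-D3(BJ)/def2-SVP in the gas phase and a barrier is counted from the separated molecules, unless something else is named. The climb comes out first as a barrier of 14.7 kcal/mol at B3LYP-D3(BJ)/def2-SVP in the gas phase, in electronic energy, above the separated molecules. The 15.4 kcal/mol of electronic energy to distort partner A, the 16.0 kcal/mol of electronic energy to distort partner B and the electronic interaction energy of -16.7 kcal/mol between them add up to the barrier of 14.7 kcal/mol in electronic energy above the separated molecules at B3LYP-D3(BJ)/def2-SVP in the gas phase. The barrier on which this account rests is a barrier of 21.9 kcal/mol at ωB97M-V/def2-TZVP//B3LYP-D3(BJ)/def2-SVP in the gas phase, in electronic energy, above the separated molecules, and the blind forecast of 20.0 kcal/mol for the barrier in electronic energy above the separated molecules at ωB97M-V/def2-TZVP//B3LYP-D3(BJ)/def2-SVP in the gas phase turned out 1.9 kcal/mol too low, which counts as a hit. The step as a whole carries a -62.2 kcal/mol reaction energy at ωB97M-V/def2-TZVP//B3LYP-D3(BJ)/def2-SVP in the gas phase, in electronic energy, between the separate, relaxed molecules of the two sides.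

What do the frontier orbitals of the two molecules look like? Partner A brings the HOMO of partner A at -6.0 eV at B3LYP-D3(BJ)/def2-SVP and the LUMO of partner A at -0.8 eV at B3LYP-D3(BJ)/def2-SVP. Partner B brings the HOMO of partner B at -8.0 eV at B3LYP-D3(BJ)/def2-SVP and the LUMO of partner B at -1.2 eV at B3LYP-D3(BJ)/def2-SVP. Across the two molecules, the gap from the HOMO of partner A to the LUMO of partner B at B3LYP-D3(BJ)/def2-SVP, 4.8 eV, is smaller than the gap from the HOMO of partner B to the LUMO of partner A at B3LYP-D3(BJ)/def2-SVP, 7.2 eV.

The next question is geometric: how far apart do the reacting carbons stand at the saddle point? The optimised structure has a C5-C6 distance of 2.08 Å at the transition state, and the forecast of 2.15 Å for C5-C6 turned out 0.07 Å too long, which counts as a hit. On the other side of the new ring stands a C7-C2 distance of 2.59 Å, and the forecast of 2.42 Å for C7-C2 turned out 0.17 Å too short. The path ends with a C5-C6 distance of 1.51 Å at the product end of the path and a C7-C2 distance of 1.51 Å.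

How far have the bonds come by then? Here by bond order is meant the Wiberg bond order in the IAO basis, by charge the IAO charge, at B3LYP-D3(BJ)/def2-SVP. The saddle point carries a C5-C6 bond order of 0.40 at the transition state and a C7-C2 bond order of 0.19. The bonds of partner A that shift stand at a C9-C8 bond order of 1.32, a C5-C9 bond order of 1.49 and a C8-C7 bond order of 1.53. The drawn triple bond of partner B stands at a C6-C2 bond order of 2.27. The two forming bonds come with a synchronicity of 0.65 at the transition state. On average the two forming bonds stand at 29% of their change in bond order at the transition state. The blind forecast that the transition state would be central does not hold: the saddle point is early.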